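`C/[CH:3]=[CH:2]/[CH2:6][CH2:8]/[CH:9]=[CH:5]/CO`

Start with what the drawing gives you. At one end of the chain a methyl group sits on C3, and at the other end a hydroxymethyl group sits on C5. C3 is doubly bonded to C2, C5 is doubly bonded to C9, and each of those two double bonds is drawn trans. Between them stand two methylene groups, C6 and C8, joined to each other by a single bond. Here is the reaction as drawn: `C/[CH:3]=[CH:2]/[CH2:6][CH2:8]/[CH:9]=[CH:5]/CO>>C[C@H:3]([CH:2]=[CH2:6])[C@@H:5](CO)[CH:9]=[CH2:8]`.

What changes from one side of the arrow to the other? Count the bonds. C3-C5 forms, joining the two carbons that carry the groups. C6-C8 breaks, so the chain of eight carbons is cut between its two methylene groups. And the double bonds? C3-C2 drops to a single bond and C9-C5 drops to a single bond, while C2-C6 rises to a double bond and C8-C9 rises to a double bond. C6 and C8 therefore end up as the methylene ends of two vinyl groups. So one bond forms, one breaks, and each side of the arrow has two double bonds.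

What happens to the groups you started with? The methyl group stays on C3 and the hydroxymethyl group stays on C5, and the hydroxyl oxygen keeps its bonds. C3 now carries a methyl group, a vinyl group, a hydrogen and C5. C5 carries a hydroxymethyl group, a vinyl group, a hydrogen and C3. Both carbons are stereocentres, and the product is drawn with both defined.

Where does all this take place? At the transition state, the reacting atoms C3, C2, C6, C8, C9 and C5 form a ring of six atoms with the shape of a boat. How high is the barrier to that saddle point?

Each number in a solvent rests on single points at the gas-phase geometries, in electronic energy at B3LYP-D3(BJ)/def2-SVP, and is set against the gas phase; the barrier is counted from the minimum at the reactant end of the path; up to 0.5 kcal/mol counts as about the same. For this step the calculation gives a barrier of 40.2 kcal/mol in the gas phase. For acetonitrile, the conductor-like model raises the barrier by 0.5 kcal/mol; SMD raises it by 1.1 kcal/mol: the first counts as about the same as in the gas phase. For toluene, the conductor-like model raises the barrier by 0.3 kcal/mol; SMD raises it by 1.3 kcal/mol: the first counts as about the same as in the gas phase. Acetonitrile and toluene leave the barrier about where the other does, 0.2 kcal/mol apart, both in the conductor-like model. By charge is meant the IAO charge. The labelled atoms are the six chain carbons C3, C2, C6, C8, C9 and C5 as drawn, where C3-C5 forms, C6-C8 breaks, C2-C6 and C8-C9 rise to double bonds, and C3-C2 and C9-C5 drop to single bonds. Signs aside, the labelled atoms bear about as much charge at the transition state as at the reactant end of the path. Of every 100 steps computed alike whose labelled atoms bear about as much charge, signs aside, at the transition state, acetonitrile in the conductor-like model lowers the barrier in 47, leaves it about the same in 35 and raises it in 18: this step is one of the 35 with about the same barrier; in SMD acetonitrile raises this step's barrier. On the same geometries the more reliable ωB97M-V/def2-TZVP gives this step a gas-phase barrier of 49.1 kcal/mol.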